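Take the bonds to be made and broken in `CC(=O)[N-:2][N+:8](C)=[CH2:4].C[C:1]#[CH:9]>>CC(=O)[N:2]1[N:8](C)[CH2:4][CH:9]=[C:1]1C`. The step drawn here, read from left to right, is a 1,3-dipolar cycloaddition of an azomethine imine to an alkyne.

Two bonds have to be made: C4-C9 and N2-C1. No bond has to be broken outright; the old bonds change their order instead. C4-N8, a double bond in the left-hand molecule, drops to a single bond, and C9-C1, the triple bond of propyne, ends as a double bond in the product. The left-hand molecule offers a chain of three atoms, N2, N8 and C4. N2 carries the formal negative charge and an acetyl group; N8 carries the formal positive charge and a methyl group; C4 is a methylene end with two hydrogens. In propyne, C9 is the alkyne carbon with a hydrogen on it, and C1 is the alkyne carbon with a methyl group on it. The product is a neutral five-membered ring with N2 and N8 side by side.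

Barriers are heights above the separated molecules; all barriers rest on electronic energies from B3LYP-D3(BJ)/def2-SVP; the structures are the gas-phase ones throughout, and a solvent model is laid on them in single-point calculations. In the gas phase this step's barrier is 8.8 kcal/mol; in a conductor-like polarizable continuum model of toluene it is 10.0 kcal/mol, and the shift is +1.2 kcal/mol. In the class as counted, 187 steps, the median of the shifts is +1.7 kcal/mol, and +1.0 kcal/mol to +3.0 kcal/mol is the span of eight in ten; this step belongs to those counted and lies within that span. Where a further step of this class comes in, to get the barrier in the conductor-like model of toluene, add 1.7 kcal/mol to the one in the gas phase; the margin that goes with the estimate is 1.3 kcal/mol (so far does the span reach from its median); the margin is as wide as the shift scatters in the class and says nothing of a model's accuracy; with 1.3 kcal/mol of margin on 1.7 kcal/mol, eight cases of ten share the sign of the shift, while its size runs from +1.0 kcal/mol to +3.0 kcal/mol. Carried out on this step, the rule gives 8.8 kcal/mol plus 1.7 kcal/mol, that is 10.5 kcal/mol, while the conductor-like model of toluene gives 10.0 kcal/mol, and that leaves 0.5 kcal/mol, inside the margin; the barrier in the gas phase, left as it is, lies 1.2 kcal/mol from the value computed in the conductor-like model of toluene.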